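Take nothing on trust, and start with the bonds that the drawing demands in `C[N+:2]([C-:3](c1ccccc1)[CH:6]=[CH2:4])=[CH2:8]>>C[N:2]1[C:3](c2ccccc2)=[CH:6][CH2:4][CH2:8]1`. C8-C4 forms, and it is the one new bond. No bond breaks outright. N2-C8 drops to a single bond. C6-C4 drops to a single bond. C3-C6 rises to a double bond.

The step drawn here, read from left to right, is a 1,5-electrocyclisation of a C-vinyl azomethine ylide.

Check the atoms one by one. N2 carries a methyl group and a positive formal charge, and it is doubly bonded to C8, a methylene end. C3 carries the phenyl ring and a negative formal charge, and it stands between N2 and C6. C6 is doubly bonded to C4, the second methylene end. Read along the chain, the atoms run C8, N2, C3, C6, C4, so joining the two ends closes a ring. The drawn product has a five-membered ring with one nitrogen in it, and it bears no formal charges. The phenyl ring stays on C3 and the methyl group stays on N2 on both sides of the arrow.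

The drawing carries no energies, and it says nothing of where the transition state stands on the path. For that the calculation has to be heard, and its terms come with it. Energies are given in electronic energy at B3LYP-D3(BJ)/def2-SVP in the gas phase, unless something else is named, and a barrier is counted from the minimum at the reactant end of the path. Also, by bond order is meant the Wiberg bond order in the IAO basis.

Take C8 and C4. How far apart do they stand, and what bond order joins them, at a point on the way up? At 25% of the stretch of the path in which the bonds change the electronic energy at B3LYP-D3(BJ)/def2-SVP in the gas phase is 7.9 kcal/mol above the minimum at the reactant end of the path, with C8-C4 at 2.51 Å (bond order 0.36).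

Where, then, does the transition state lie? The transition state lies at 31% of the stretch of the path in which the bonds change. How high does it stand? The climb comes out as a barrier of 8.1 kcal/mol in electronic energy above the minimum at the reactant end of the path at B3LYP-D3(BJ)/def2-SVP in the gas phase. Beside that stands a barrier of 7.0 kcal/mol in electronic energy above the minimum at the reactant end of the path at ωB97M-V/def2-TZVP//B3LYP-D3(BJ)/def2-SVP in the gas phase.

How far has the bond change come at that saddle point? Judged by how far the bond change has come at the transition state, 31% (under 40% early, over 60% late), the transition state is early; the per cent of the stretch says where it lies on the way, which is another measure. The path has a single stage.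

And where does C8-C4 pass the midpoint of its own change? C8-C4 reaches half of its change at 45% of the stretch of the path in which the bonds change.

What do C8 and C4 show further along the stretch? At 77% of the stretch of the path in which the bonds change the electronic energy at B3LYP-D3(BJ)/def2-SVP in the gas phase is 12.4 kcal/mol below the minimum at the reactant end of the path, with C8-C4 at 1.96 Å (bond order 0.87). The point at 77% of that stretch is not the path's end: its energy stands 28.7 kcal/mol above the minimum at the product end of the path. Over the whole step the calculation gives a reaction energy of -41.1 kcal/mol in electronic energy between the minima at the two ends of the path at B3LYP-D3(BJ)/def2-SVP in the gas phase.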